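A: The bonds to make and to break stand in this drawing: `Cc1ccc(cc1)OC[C@@H]1[C@@H](Oc2ccc(cc2)C)C[C@H](n2ncc([c:1]([Cl:7])c2=O)Cl)O1.c1[n-:6]ccc1>>C1[C@@H]([C@H](O[C@H]1n1ncc(Cl)[c:1](c1=O)-[n:6]1cccc1)COc1ccc(cc1)C)Oc1ccc(cc1)C.[Cl-:7]`. C1-N6 forms and C1-Cl7 breaks.

B: The drawing shows an attack of an anion at a halogen-bearing aromatic carbon. What sits next to C1?

A: C1 belongs to a six-membered ring with two adjacent nitrogens. One ring neighbour of C1 is a carbonyl carbon; the other is a ring carbon that bears a second chlorine. The nitrogen beside the carbonyl carbon carries a five-membered ring with one oxygen in it, and that ring holds two methylphenoxy groups, one of them through a methylene.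

B: Both chlorines are candidates, then?

A: The drawing names one: Cl7, on C1, leaves. The chlorine on the neighbouring carbon stands in the product too.

B: And the attacking side?

A: The pyrrolide is a five-membered ring with the formal negative charge on N6. The substrate is neutral as drawn, and in the products the negative charge stands on the chloride.

B: Then the questions are these. How far apart are C1 and N6 at the saddle point, and how long is C1-Cl7 there?

A: The substrate has C1-Cl7 of length 1.71 Å at the start of the path. The saddle point shows 2.04 Å for C1-N6 and 1.73 Å for C1-Cl7 at the saddle.

B: Those are distances. How much bond do they amount to?

A: For these numbers, GFN2-xTB yielded the Wiberg bond orders and the charges. The optimised structure has C1-N6 with a bond order of 0.36 at the saddle point and C1-Cl7 with a bond order of 0.98.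

B: Which partner gives electrons there?

A: The pyrrolide has given up charge at the transition state, and the substrate has taken up charge at the saddle point.

B: How high is the step, then?

A: For the energies, the scale is gas-phase free energy (298 K and 1 atm, low modes treated after Grimme), from the complex of the two partners, if nothing else is said. A neural network potential named OrbMol v2 supplied both energies and geometries. The climb comes out as a 12.2 kcal/mol barrier. The path was traced from one starting conformer.

B: And where do the products lie?

A: The step comes with a -30.7 kcal/mol reaction energy between the two end minima, with the products still together as one complex. The potential was built to copy ωB97M-V with def2-TZVPD. To match DFT on steps of this kind, the energy of the saddle point was lowered by three tenths of a kcal/mol.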